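`[N-:5]=[N+:3]=[O:4].COC[C:7]1=[CH:1]CCCC1`

Notes to self, nitrous oxide plus the alkene. C7, one end of the ring double bond, carries the methoxymethyl group: a methylene joined to the ether oxygen, and that oxygen carries a methyl. C7 has no hydrogen. C1, the other end of the double bond, carries one hydrogen and has a ring methylene as its other neighbour. The carbon ring of the alkene has six atoms. The second partner is a chain of three atoms: O4 at one end, N3 in the middle with a formal plus charge, N5 at the other end with a formal minus charge. Written out, the step is `[N-:5]=[N+:3]=[O:4].COC[C:7]1=[CH:1]CCCC1>>COC[C@@:7]12CCCC[C@@H:1]1[O:4][N:3]=[N:5]2`. As drawn, from left to right, this step is a 1,3-dipolar cycloaddition of nitrous oxide to an alkene.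

Reading the drawing across the arrow: two bonds form, O4-C1 and N5-C7. Keep the labels straight here: O4 goes to C1, the carbon with the hydrogen, and N5 goes to C7, the carbon with the methoxymethyl group. C1-C7 drops to a single bond. O4-N3 drops to a single bond. The new ring runs C1, O4, N3, N5, C7 and back to C1, and it shares C1-C7 with the carbon ring. The methoxymethyl group stays on C7 and the hydrogen stays on C1. The drawn product carries no formal charges, and the drawing gives C1 and C7 each a fixed configuration.

Now the numbers: unless something else is named, barriers are counted from the complex of the two partners and given in electronic energy, in the gas phase, at B3LYP-D3(BJ)/def2-SVP. Also, the bond orders are of Wiberg's kind, in the IAO basis and the charges are IAO charges.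

Along the path, the atom pairs to watch are O4 with C1 and N5 with C7. 24% of the way along the stretch of the path in which the bonds change, the electronic energy at B3LYP-D3(BJ)/def2-SVP in the gas phase lies 24.9 kcal/mol above the complex of the two partners; O4-C1 measures 2.29 Å (bond order 0.15), N5-C7 measures 2.20 Å (0.20).

How high is the transition state above the complex? The calculation gives a barrier of 28.7 kcal/mol in electronic energy above the complex of the two partners at B3LYP-D3(BJ)/def2-SVP in the gas phase. Right beside it stands a barrier of 33.0 kcal/mol in electronic energy above the complex of the two partners at ωB97M-V/def2-TZVP//B3LYP-D3(BJ)/def2-SVP in the gas phase.

Where does the transition state lie in the stretch in which the bonds change? 45% of the stretch of the path in which the bonds change lies before the transition state.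

How do I class this transition state: early, central or late? Early or late is judged here by the bond orders: on average the two forming bonds have come 41% of their way at the transition state (early under 40%, late over 60%), which makes it central; the place on the way, in per cent of the stretch, is a second measure. The path has a single stage.

Back to the two bonds O4-C1 and N5-C7. 95% of the way along the stretch of the path in which the bonds change, the electronic energy at B3LYP-D3(BJ)/def2-SVP in the gas phase lies 7.0 kcal/mol above the complex of the two partners; O4-C1 measures 1.62 Å (bond order 0.81), N5-C7 measures 1.56 Å (0.90). The path goes on beyond the point at 95% of that stretch: the energy there is still 8.1 kcal/mol above the minimum at the product end of the path. Over the whole step there is a -1.1 kcal/mol reaction energy in electronic energy between the minima at the two ends of the path at B3LYP-D3(BJ)/def2-SVP in the gas phase.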